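How much does the barrier of this step depend on the kind of calculation, and what do I allow for on a next step of its kind?

Start with the groups in `O=[C:4]1[CH2:7]/[C:9](=C/OC(F)(F)F)[O:6]1>>O=[C:4]=[O:6].FC(F)(F)OC=[C:9]=[CH2:7]`. C4 carries a carbonyl oxygen, C7 is a methylene carbon with two hydrogens, and C9 carries an exocyclic double bond to a carbon bearing one hydrogen and a trifluoromethoxy group. The step drawn here, read from left to right, is a loss of carbon dioxide from a 4-alkylidene beta-lactone to an allene.

Now the skeleton of the reactant. It is a four-membered ring of C4, C7, C9 and O6, with O6 as the ring oxygen between C4 and C9. Two ring bonds break, C7-C4 and O6-C9, and these two lie opposite each other in the ring. Carbon dioxide is new on one side: C4-O6 rises to a double bond, and C4 now bears two double-bonded oxygens. The allene is new on the other side: C7-C9 rises to a double bond, and C9 now bears two double bonds, one to the methylene carbon C7 and one to the carbon with the trifluoromethoxy group.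

On geometries from B3LYP-D3(BJ)/def2-SVP throughout: electronic energies in the gas phase, with barriers from the reactant at its lowest located minimum. -1.5 kcal/mol: by so much this step's barrier moves from B3LYP/def2-SVP, 56.0 kcal/mol, to B3LYP-D3(BJ)/def2-SVP, 54.5 kcal/mol. In its class, 60 steps computed alike, the same change comes to -0.8 kcal/mol in the median and to between -1.4 kcal/mol and -0.4 kcal/mol in eight of ten: this step lies under the lower end of that span. For a next step of this class computed alike, add the class's median to its barrier at B3LYP/def2-SVP and allow 0.6 kcal/mol either way for the barrier at B3LYP-D3(BJ)/def2-SVP: of the steps counted, eight of ten or more bear that out. Left as it stands, this step's 56.0 kcal/mol at B3LYP/def2-SVP lies 1.5 kcal/mol from its barrier at B3LYP-D3(BJ)/def2-SVP; adding the median gives 55.2 kcal/mol and leaves 0.7 kcal/mol: outside the allowance. This step is itself among the 60 steps counted.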